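Which bonds are made and broken in the step `C[S@@:1](=O)[O:5][CH2:6][C:3]#[C:8]c1c(F)c(F)c(F)c(F)c1F>>C[S@@:1](=O)(=[O:5])[C:8](c1c(F)c(F)c(F)c(F)c1F)=[C:3]=[CH2:6]`, and what does the calculation say of this step and of a further step of its class?

The bond C8-S1 has to be made and the bond C6-O5 has to be broken. The step drawn here, read from left to right, is a [2,3] rearrangement of a propargyl sulfinate to an allenyl sulfone.

The reactant is a sulfinate ester. Its sulfur, S1, carries a methyl group, one doubly bonded oxygen and O5, and O5 is singly bonded to S1 on one side and to the methylene carbon C6 on the other. C6 is bonded to the alkyne carbon C3, and C3 is triple-bonded to C8. C8 carries a pentafluorophenyl ring, in which each of the five carbons beyond the point of attachment bears a fluorine.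

The product is a sulfone. S1 now carries the methyl group, two doubly bonded oxygens, one of which is O5, and C8 through the new bond. C8 thus bears S1 and the pentafluorophenyl ring, and it is the substituted end of an allene in which C8 is double-bonded to the central carbon C3. O5-S1 rises to a double bond. C3-C6 rises to a double bond, and C6 becomes the methylene end of the allene. C8-C3, triple in the reactant, is drawn double in the product. At the transition state, the reacting atoms S1, O5, C6, C3 and C8 form a ring of five atoms.

Both levels are run on one set of geometries, from B3LYP-D3(BJ)/def2-SVP; reaction energies are differences between the reactant and the product, each at its lowest located minimum; electronic energies in the gas phase are used throughout. At B3LYP-D3(BJ)/def2-SVP this step's reaction energy is 4.0 kcal/mol; at B3LYP-D3(BJ)/def2-TZVP it is -10.2 kcal/mol: a shift of -14.2 kcal/mol; the reaction energy's sign turns between the two levels. In this class, with 78 steps counted, the median shift is -14.3 kcal/mol, with eight of ten between -15.3 kcal/mol and -13.1 kcal/mol; this step, one of those counted, lies inside that span. As to a further step of the class, take 14.3 kcal/mol off the value at B3LYP-D3(BJ)/def2-SVP, and the result estimates its reaction energy at B3LYP-D3(BJ)/def2-TZVP, with a margin of 1.2 kcal/mol (how far the span above reaches from its median); the margin tells how well the one level can stand in for the other in this class, not how accurate either is. This step by the rule: 4.0 kcal/mol less 14.3 kcal/mol comes to -10.3 kcal/mol; the value computed at B3LYP-D3(BJ)/def2-TZVP is -10.2 kcal/mol; the difference, 0.1 kcal/mol, is inside the margin.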